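Take the structures as drawn: `CC(C)=CC[C@@]12CCN(C)[C@@H]1Nc1c(Br)c[c:2]c(OC[CH:9]=[CH2:7])c12>>CC(C)=CC[C@@]12CCN(C)[C@@H]1Nc1c(Br)c[c:2]3c(c12)OC[C@@H:9]3[CH2:7]`. What sits on the reacting atoms? On the left, C2 is a carbon of the bromine-bearing aromatic ring, and it has one valence open. One ring neighbour of C2 carries a hydrogen and stands next to the carbon with the bromine. The other ring neighbour bears the ether oxygen. From that oxygen a methylene group leads to C9, which carries one hydrogen and is double-bonded to the terminal C7. The drawing shows a five-membered ring closure by an aryl radical onto an allyl group.

What has to change? C9-C2 forms, and C7-C9 becomes single. On the right, C7 is a methylene group with the open valence, attached to C9. No bond breaks outright in this drawing. You now have three questions. How long are these two bonds at the transition state? How large is the barrier? And what is the energy balance of the step?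

Take the double bond of the allyl group: the calculation shows C7-C9 of length 1.32 Å at the path's start, and C7-C9 measuring 1.34 Å at the saddle. On the right of the drawing, the computed structure shows a C7-C9 separation of 1.48 Å at the product end of the path. And the pair C9 and C2? Here you find a C9-C2 separation of 2.32 Å in the transition state, with C9-C2 at 1.52 Å at the path's end.

Now for the energies. Energies and coordinates rest on the neural network potential OrbMol v2. For everything that comes next, values are gas-phase free energy (low modes after Grimme, 1 atm and 298 K), counted from the reactant-side minimum. How high is the climb? This step has a 3.2 kcal/mol barrier. And the balance? The step comes with a reaction energy of -33.4 kcal/mol from start to end of the path. A single starting conformer stands behind the barrier. The potential was fitted to ωB97M-V with def2-TZVPD.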